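Start with what sits on the reacting atoms. In `C[N+:5](=[CH2:9])[N-:6]C(=O)C(F)(F)F`, N5 carries a methyl group and a formal plus charge, and it is double-bonded to C9, a bare methylene end with nothing on it but two hydrogens. Next to it, N6 carries the formal minus charge and a trifluoroacetyl group. In `CC/[CH:7]=[CH:8]/C` the double bond runs between C7 and C8: C7 carries an ethyl group, C8 a methyl group, and each keeps one hydrogen. The drawing puts those two groups trans across the double bond. The product is `CC[C@H:7]1[N:6](C(=O)C(F)(F)F)[N:5](C)[CH2:9][C@@H:8]1C`, a ring of five atoms.

The step drawn here, read from left to right, is a 1,3-dipolar cycloaddition of an azomethine imine to an alkene.

Reading the labels across the arrow, C9 ends up on C8 and N6 ends up on C7. So C9-C8 forms and N6-C7 forms: two new bonds, one at each end of the dipole. C9-N5 drops to a single bond, and C8-C7 drops to a single bond. Both nitrogens stay in the ring, side by side, N5 with its methyl group and N6 with its acyl group, and the ethyl and methyl groups stay on C7 and C8. This path runs through the exo transition state.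

That leaves plain things to ask of the calculation: where the transition state stands, what the climb to it costs, and how far the new bonds have come there. What follows is electronic energy at B3LYP-D3(BJ)/def2-SVP in the gas phase, with each barrier counted from the complex of the two partners, wherever nothing else is named. Bond orders are Wiberg bond orders in the IAO basis and charges are IAO charges. Along the path the bonds change in one stage.

Where along the path does the transition state stand? The transition state lies at 40% of the stretch of the path in which the bonds change.

What do C9-C8 and N6-C7 look like at that spot? 40% of the way along the stretch of the path in which the bonds change, the electronic energy at B3LYP-D3(BJ)/def2-SVP in the gas phase lies 9.7 kcal/mol above the complex of the two partners; C9-C8 measures 2.17 Å (bond order 0.38), N6-C7 measures 2.35 Å (0.24).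

What does the climb cost? The calculation puts it at a barrier that comes to 9.7 kcal/mol above the complex of the two partners, in electronic energy at B3LYP-D3(BJ)/def2-SVP in the gas phase. Rescoring the same geometry gives a barrier that comes to 14.2 kcal/mol above the complex of the two partners, in electronic energy at ωB97M-V/def2-TZVP//B3LYP-D3(BJ)/def2-SVP in the gas phase.

How far have the forming bonds come at the transition state? At the transition state the two forming bonds stand, on average, at 31% of their change in bond order; under 40% counts as early and over 60% as late, so it is early; the per cent of the stretch measures something else, the place on the way.

Past the transition state, where do C9-C8 and N6-C7 stand? 99% of the way along the stretch of the path in which the bonds change, the electronic energy at B3LYP-D3(BJ)/def2-SVP in the gas phase lies 24.7 kcal/mol below the complex of the two partners; C9-C8 measures 1.56 Å (bond order 0.96), N6-C7 measures 1.66 Å (0.86).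

The point at 99% of that stretch is not the path's end: its energy stands 13.3 kcal/mol above the minimum at the product end of the path. The step as drawn carries a -38.0 kcal/mol reaction energy between the minima at the two ends of the path, in electronic energy at B3LYP-D3(BJ)/def2-SVP in the gas phase.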